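`Cl[C:4]([CH:3]=[CH2:7])=[CH2:8].C1CC1[CH:9]=[O:5]`

Notes on one position. The group on C4 of the diene is what changes, and six groups are tried there: chloro (`[CH2:7]=[CH:3][C:4](=[CH2:8])Cl`), formyl (`C=CC(=C)C=O`), fluoro (`C=CC(=C)F`), methyl (`C=CC(=C)C`), bromo (`C=CC(=C)Br`) and trifluoromethyl (`C=CC(=C)C(F)(F)F`). The partner stays the same throughout: the aldehyde `[O:5]=[CH:9]C1CC1`, whose carbonyl carbon C9 carries a three-membered carbon ring.

What all six share: two bonds form, C8-C9 and C7-O5. On the aldehyde side, the carbon and the oxygen of the carbonyl each bond to a different end of the diene. No bond breaks completely. C4-C3 rises to a double bond, while C8-C4, C3-C7 and C9-O5 each drop to a single bond. At the transition state the reacting atoms form a ring of six atoms: C8, C4, C3, C7, O5 and C9. Written out for the chloro member, the step is `Cl[C:4]([CH:3]=[CH2:7])=[CH2:8].C1CC1[CH:9]=[O:5]>>Cl[C:4]1=[CH:3][CH2:7][O:5][C@H:9](C2CC2)[CH2:8]1`.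

Where does the varied group sit relative to all this? C4 is one of the six ring atoms, but neither new bond ends on it. The group itself stands outside the ring, attached to C4. C4 is bonded directly to C8, the diene end that bonds to C9. C7, the other diene end, is reached from C4 only through C3. In the product the group is still on C4, now on the ring double bond C4-C3 and beside the methylene carbon C8.

Sorting by the atom bound to C4 gives three sets. Chloro, fluoro and bromo put a single halogen atom there. Methyl and trifluoromethyl put a carbon there that carries three like atoms, hydrogen in one and fluorine in the other. Formyl also puts a carbon there, but that carbon is double-bonded to oxygen, which gives the diene a carbonyl of its own.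

The open questions, then. How high is the barrier for each group? How wide is the spread across the six? And which other quantity changes from member to member along with the barrier?

Energies next. Barriers are counted from the separated molecules; unless something else is named they are given in electronic energy, in the gas phase, at ωB97M-V/def2-TZVP//B3LYP-D3(BJ)/def2-SVP. The members are compared by their exo transition states, and the endo ones are left out. The climb to the transition state comes out, in rising order of the barrier in electronic energy above the separated molecules at ωB97M-V/def2-TZVP//B3LYP-D3(BJ)/def2-SVP in the gas phase: the formyl member, 28.5 kcal/mol, and the fluoro member, 28.6 kcal/mol, and the bromo member, 28.7 kcal/mol, and the chloro member, 28.7 kcal/mol, and the trifluoromethyl member, 28.9 kcal/mol, and the methyl member, 29.5 kcal/mol, about the same. The six members span a range of 1.0 kcal/mol between the lowest and the highest value of the barrier in electronic energy above the separated molecules at ωB97M-V/def2-TZVP//B3LYP-D3(BJ)/def2-SVP in the gas phase in the series.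

Now one other quantity at a time, starting with the reaction energy. What does closing the ring yield for each group? The halogen set starts with a reaction energy of -25.6 kcal/mol in electronic energy between the separate, relaxed molecules of the two sides at ωB97M-V/def2-TZVP//B3LYP-D3(BJ)/def2-SVP in the gas phase for the chloro member. Its bromine neighbour comes with a reaction energy of -25.8 kcal/mol in electronic energy between the separate, relaxed molecules of the two sides at ωB97M-V/def2-TZVP//B3LYP-D3(BJ)/def2-SVP in the gas phase for the bromo member. Fluorine on C4 gives a reaction energy of -24.5 kcal/mol in electronic energy between the separate, relaxed molecules of the two sides at ωB97M-V/def2-TZVP//B3LYP-D3(BJ)/def2-SVP in the gas phase for the fluoro member. Turning to the carbon groups with three like atoms, the calculation has a reaction energy of -24.8 kcal/mol in electronic energy between the separate, relaxed molecules of the two sides at ωB97M-V/def2-TZVP//B3LYP-D3(BJ)/def2-SVP in the gas phase for the methyl member. Beside it I note a reaction energy of -27.8 kcal/mol in electronic energy between the separate, relaxed molecules of the two sides at ωB97M-V/def2-TZVP//B3LYP-D3(BJ)/def2-SVP in the gas phase for the trifluoromethyl member. The diene with its own carbonyl comes with a reaction energy of -28.6 kcal/mol in electronic energy between the separate, relaxed molecules of the two sides at ωB97M-V/def2-TZVP//B3LYP-D3(BJ)/def2-SVP in the gas phase for the formyl member. Does the barrier go along with the reaction energy here? Across the series the barrier in electronic energy above the separated molecules at ωB97M-V/def2-TZVP//B3LYP-D3(BJ)/def2-SVP in the gas phase shows no usable straight-line relation with the reaction energy in electronic energy between the separate, relaxed molecules of the two sides at ωB97M-V/def2-TZVP//B3LYP-D3(BJ)/def2-SVP in the gas phase.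

On to the transition state itself. One convention for what comes now: the bond orders are of Wiberg's kind, in the IAO basis and the charges are IAO charges, at B3LYP-D3(BJ)/def2-SVP. As for its position on the path, the transition state is central in all six members. How far apart are the atoms of the two new bonds in each member? In the halogen set the optimised structures have lengths of 2.07 Å for C8-C9 and 2.00 Å for C7-O5 at the transition state of the chloro member, lengths of 2.07 Å for C8-C9 and 2.00 Å for C7-O5 at the transition state of the bromo member and lengths of 2.05 Å for C8-C9 and 2.01 Å for C7-O5 at the transition state of the fluoro member. The carbon groups with three like atoms have lengths of 2.06 Å for C8-C9 and 2.04 Å for C7-O5 at the transition state of the methyl member and lengths of 2.10 Å for C8-C9 and 1.98 Å for C7-O5 at the transition state of the trifluoromethyl member. The formyl diene has lengths of 2.09 Å for C8-C9 and 2.00 Å for C7-O5 at the transition state of the formyl member.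

Charges are the remaining quantity. C8 stands right beside C4, the carbon that bears the group. What does it carry at the saddle point? For the halogen set the computed values are C8 with a charge of -0.31 e at the transition state of the chloro member, C8 with a charge of -0.30 e at the transition state of the bromo member and C8 with a charge of -0.34 e at the transition state of the fluoro member. The carbon groups with three like atoms come with C8 with a charge of -0.30 e at the transition state of the methyl member and C8 with a charge of -0.29 e at the transition state of the trifluoromethyl member. The formyl diene has C8 with a charge of -0.27 e at the transition state of the formyl member. And the aldehyde oxygen, at the other side of the ring? For the three groups bound through carbon, the calculation finds O5 with a charge of -0.45 e at the transition state of the methyl member, O5 with a charge of -0.42 e at the transition state of the trifluoromethyl member and O5 with a charge of -0.42 e at the transition state of the formyl member.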